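Take the drawing first, and read it with me: `C[C:3]1=[N+:1]([O-:8])CCC1.c1coc(C[C:2]#[CH:6])n1>>C[C@:3]12CCC[N:1]1[O:8][C:2](Cc1ncco1)=[CH:6]2`. What sits on the reacting atoms? In the nitrone `C[C:3]1=[N+:1]([O-:8])CCC1`, C3 carries a methyl group and N1 carries O8, and both C3 and N1 belong to a five-membered ring. In the alkyne `[CH:6]#[C:2]Cc1ncco1`, C6 is the terminal carbon with its hydrogen, while C2 carries a methylene, and that methylene carries the oxazol-2-yl ring. Now swap one thing. The second alkyne, `[CH:6]#[C:2]COC(=O)OC`, has the methoxycarbonyloxy group on that same methylene, and the nitrone stays as it was. So the change sits one carbon away from C2, on neither of the atoms that gain a bond. You can see which bonds must form in both reactions: C3-C6 and O8-C2, and these close a five-membered ring.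

What would you guess with no computer at hand? The forecaster reasoned that each group would act on the triple bond inductively, through the saturated methylene. It reasoned that the carbonate oxygen should withdraw electron density more strongly than the oxazole ring would. The forecaster judged that such withdrawal should make the alkyne a slightly better partner for the nitrone. The forecaster thought that contacts between either group and the nitrone ring would largely cancel. The forecaster expected two very close barriers, with the methoxycarbonyloxy member a shade lower.

Unless the sentence names something else, read every energy as electronic energy at ωB97M-V/def2-TZVP on geometries from B3LYP-D3(BJ)/def2-SVP in the gas phase and every barrier as measured from the separated molecules. The blind forecast that the two barriers would come out about the same does not hold: the barrier in electronic energy above the separated molecules at ωB97M-V/def2-TZVP//B3LYP-D3(BJ)/def2-SVP in the gas phase for the methoxycarbonyloxy member, 10.5 kcal/mol, is lower than that for the oxazol-2-yl member, 11.6 kcal/mol. On the size of the gap, the blind forecast of 0.7 kcal/mol for the gap between the two barriers in electronic energy above the separated molecules at ωB97M-V/def2-TZVP//B3LYP-D3(BJ)/def2-SVP in the gas phase came out 0.4 kcal/mol too small. Read from one member to the other, the barrier in electronic energy above the separated molecules at ωB97M-V/def2-TZVP//B3LYP-D3(BJ)/def2-SVP in the gas phase of the oxazol-2-yl member lies 1.1 kcal/mol above that of the methoxycarbonyloxy member.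

Now look inside each transition state. In each member the reacting atoms form a ring of five atoms. O8-C2 is the bond that ends on the carbon bearing the methylene, and C3-C6 ends on the terminal carbon. How far has each come, and what charge sits on its atoms? You need one convention here: charges are IAO charges and bond orders are Wiberg bond orders in the IAO basis, at B3LYP-D3(BJ)/def2-SVP. The two members are about the same in the mean share of their change in bond order that the two forming bonds have made, the charge on C3, the charge on O8, the charge on C6, the charge on C2 and the synchronicity, all at the transition state. As for the position on the path, the transition state is early in both members. Where does the step end? The reaction energy in electronic energy between the separate, relaxed molecules of the two sides at ωB97M-V/def2-TZVP//B3LYP-D3(BJ)/def2-SVP in the gas phase for the methoxycarbonyloxy member, -50.5 kcal/mol, and that for the oxazol-2-yl member, -50.4 kcal/mol, are about the same. And the barriers on the method that made the geometries? The barrier in electronic energy above the separated molecules at B3LYP-D3(BJ)/def2-SVP in the gas phase for the methoxycarbonyloxy member, 5.9 kcal/mol, and that for the oxazol-2-yl member, 6.2 kcal/mol, are about the same.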